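`[H]/N=C\[N+:9](C)([O-:1])[CH:4](C)C`

The bonds to be made and broken, C4-O1 and C4-N9, are read from the labelled reaction `[H]/N=C\[N+:9](C)([O-:1])[CH:4](C)C>>[H]/N=C\[N:9](C)[O:1][CH:4](C)C`. A carbon-oxygen bond forms and a carbon-nitrogen bond breaks: this step and the other members of its class, steps that start from one molecule, taken from a public data set and computed anew, share this pattern of bonds. The sorting looks at the changing bonds and at which of them share an atom, at nothing beyond in the molecule; the members hold up to 10 non-hydrogen atoms.

C4 is the atom common to both changing bonds, and their other ends, O1 and N9, are bonded to each other in the reactant. The reactant is one molecule, neutral overall, with two formal charges on neighbouring atoms: N9 carries the positive charge, and O1, bonded to N9 and to nothing else, carries the negative one. N9 has four substituents. Besides O1, these are a methyl group, an imine group and an isopropyl group. The imine group is attached through a carbon that bears one hydrogen and is double-bonded to a nitrogen that also bears one hydrogen. The isopropyl group is attached through C4, which carries one hydrogen and two methyl groups. In the same step, C4-N9 breaks and C4-O1 forms. In the product, the new bond places the isopropyl group on O1, which now bears C4 and N9 and has lost its formal charge. N9 is neutral and bears three substituents, and C4 now bears O1 where it bore N9.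

The two barriers told here count from the minimum at the reactant end of the path; in this class one molecule passes through the saddle point; all at B3LYP-D3(BJ)/def2-SVP in the gas phase, the geometries and harmonic frequencies too. To the electronic barrier is added the change in zero-point energy, the energy that a molecule's vibrations keep even at absolute zero. In electronic energy the barrier is 47.8 kcal/mol, with zero-point energy 45.4 kcal/mol: this step's correction comes to -2.4 kcal/mol. Over 137 counted steps of the class: a median correction of -2.1 kcal/mol, -2.7 kcal/mol to -0.9 kcal/mol for four in five; this step's correction lies inside that range. Taking 2.1 kcal/mol off the electronic barrier of each of these steps gave the one with zero-point energy to within 1.2 kcal/mol in at least four cases in five: the margin to keep. On this step the rule predicts 45.7 kcal/mol, the calculation finds 45.4 kcal/mol, 0.3 kcal/mol away, inside the margin.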